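`Fc1cc(F)cc([C:5]2=[CH:1][C@@H:8]3O[C@H:2]2[CH:9]=[CH:7]3)c1>>Fc1cc(F)cc(-[c:5]2[cH:1][cH:8]o[cH:2]2)c1.[CH:7]#[CH:9]`

`CC(C)O[C:5]1=[CH:1][C@H:8]2O[C@@H:2]1[CH:9]=[CH:7]2>>CC(C)O[c:5]1[cH:1][cH:8]o[cH:2]1.[CH:7]#[CH:9]`

As drawn, from left to right, either reaction is a retro-Diels-Alder loss of an alkyne from a 7-oxanorbornadiene to a furan.

The single change between the two structures is the group on C5: the 3,5-difluorophenyl member has its aryl ring attached there through a ring carbon, and the isopropoxy member has its group attached there through oxygen. The rest of the two reactants is identical. Note the skeleton: C2 and C8 are the bridgeheads, and three links run between them, namely the ring oxygen, the alkene C5 and C1, and the alkene C9 and C7. C2 is bonded to C5 and C9; C8 is bonded to C1 and C7.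

For both reactions, C8-C7 breaks and C2-C9 breaks. No bond forms as drawn. In the ring that stays, C1-C5 drops to a single bond, C5-C2 rises to a double bond, and C8-C1 rises to a double bond. C7 and C9 stay bonded to each other: a double bond in the reactant, a triple bond in the product.

Position of the varied group: C5 itself has neither of the breaking bonds, but it is directly next to C2, which loses its bond to C9. C8, the other atom losing a bond, is further off, reached from C5 through C1.

Products: acetylene from C7 and C9, identical for both members, plus a substituted furan, a five-membered ring with one oxygen, still carrying the varied group on C5.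

All barriers here are electronic energies in the gas phase; the energies at both levels rest on the geometries optimised at B3LYP-D3(BJ)/def2-SVP; no lower barrier is named where the two lie within 1.0 kcal/mol; for either member a barrier is the height above the reactant at its lowest located minimum.

The barriers at M06-2X/def2-TZVP are 38.0 kcal/mol for the 3,5-difluorophenyl member and 40.3 kcal/mol for the isopropoxy member: the two lie 2.3 kcal/mol apart, and the 3,5-difluorophenyl member has the lower barrier.

At ωB97M-V/def2-TZVP, the 3,5-difluorophenyl member has a barrier of 41.6 kcal/mol and the isopropoxy member one of 44.0 kcal/mol; the gap is 2.4 kcal/mol, and the lower barrier is the 3,5-difluorophenyl member's.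

The 3,5-difluorophenyl member's barrier moves by +3.6 kcal/mol from M06-2X/def2-TZVP to ωB97M-V/def2-TZVP, the isopropoxy member's by +3.7 kcal/mol: the gap (the isopropoxy member's barrier less the 3,5-difluorophenyl member's) goes from +2.3 kcal/mol to +2.4 kcal/mol and so moves by 0.1 kcal/mol.

For the 202 pairs counted in this class, which 157 reactions make up, the median size of a barrier's move is 3.9 kcal/mol, that of a gap's move 0.2 kcal/mol; 0.4 kcal/mol or less holds for eight of ten gaps; where the gap is called at M06-2X/def2-TZVP, in 83 pairs, the order holds at ωB97M-V/def2-TZVP in 77, turns in none and is too close to call in 6; this pair is among those counted.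

Turning to a further pair of the class, what the gap is at M06-2X/def2-TZVP serves as the estimate at ωB97M-V/def2-TZVP, and 0.4 kcal/mol is what eight of ten keep within; the barriers themselves move at least twice as far: 3.9 kcal/mol in the median against 0.2 kcal/mol; what is counted is how the change of level carries through a pair, not the error of either level.

This pair's gap moves by 0.1 kcal/mol, within the 0.4 kcal/mol that eight of ten keep; and the order stands: the lower barrier is the 3,5-difluorophenyl member's at M06-2X/def2-TZVP and at ωB97M-V/def2-TZVP.

How often such an estimate holds was counted on some computed cases of the class; for further cases it may hold less often.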